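`C/[N:5]=[C:7](\c1ccc(Br)cc1)[O:4][c:8]1ccccc1`

C8-N5 has to form and C8-O4 has to break in the reaction as drawn: `C/[N:5]=[C:7](\c1ccc(Br)cc1)[O:4][c:8]1ccccc1>>C[N:5]([C:7](c1ccc(Br)cc1)=[O:4])[c:8]1ccccc1`. As drawn, from left to right, this step is a Chapman rearrangement.

The reactant, `C/[N:5]=[C:7](/[O:4][c:8]1ccccc1)c1ccc(Br)cc1`, is an imidate. Its reacting atoms form a chain of four: the nitrogen N5, the carbon C7, the oxygen O4 and the ring carbon C8. N5 carries a methyl group and is joined to C7 by a double bond. C7 carries a para-bromophenyl group, with the bromine on the ring position opposite C7, and it has a single bond to O4. O4 links C7 to C8, and C8 is a carbon of an unsubstituted phenyl ring. N5 and C8 share no bond in the reactant; they stand at the two ends of the chain, with C7 and O4 between them.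

C8-O4 breaks and C8-N5 forms, which takes the phenyl ring from oxygen to nitrogen. O4-C7 rises to a double bond, and C7-N5 drops to a single bond. The product, `C[N:5]([C:7](=[O:4])c1ccc(Br)cc1)[c:8]1ccccc1`, is a tertiary amide: N5 now bears the methyl group, the phenyl ring and C7, and C7 is a carbonyl carbon that bears O4 and the para-bromophenyl group.

No ring forms or opens in this step, no hydrogen changes place, and neither side carries a formal charge. The bromine remains on its ring. The product is an isomer of the reactant.

The geometries come from B3LYP-D3(BJ)/def2-SVP; the barriers, electronic energies in the gas phase, count from the reactant at its lowest located minimum. This step's barrier reads 43.4 kcal/mol at M06-2X/def2-TZVP and 40.7 kcal/mol at ωB97M-V/def2-TZVP, a move by -2.7 kcal/mol. Among the 117 steps of its class computed alike the median move is -3.1 kcal/mol; between -3.9 kcal/mol and -2.7 kcal/mol lie eight of ten: this step lies at the upper edge of that span. For a next step of this class computed alike: add the class's median to the barrier at M06-2X/def2-TZVP and allow for 0.8 kcal/mol: in eight of ten or more of these steps the sum lay that near the barrier at ωB97M-V/def2-TZVP. On this step itself 43.4 kcal/mol with the median added gives 40.3 kcal/mol, 0.4 kcal/mol from the 40.7 kcal/mol at ωB97M-V/def2-TZVP: within that allowance; with nothing added the two barriers lie 2.7 kcal/mol apart; this step is one of the 117 steps counted.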